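`COC(OC)[C:8]1=[CH:1][C@@H:2]([SiH3:6])[CH:9]=[CH:7]1`

Two groups sit on the five-membered carbon ring of this step: a silyl group on the saturated carbon C2 and a dimethoxymethyl group on the alkene carbon C8. The reaction as drawn is `COC(OC)[C:8]1=[CH:1][C@@H:2]([SiH3:6])[CH:9]=[CH:7]1>>COC(OC)[C:8]1=[CH:7][C@H:9]([SiH3:6])[CH:2]=[CH:1]1`. C2 carries Si6, one hydrogen and its ring neighbours C1 and C9. C8 carries the acetal carbon with its two methoxy groups, and its ring neighbours are C1 and C7. Each of C1, C7 and C9 bears one hydrogen besides its ring neighbours. The reactant ring holds two double bonds, C8-C1 and C9-C7, joined through the single bond C7-C8, so the reactant is a substituted cyclopentadiene with C2 as its saturated position. On the product side, Si6 stands on C9, the ring atom adjacent to C2. In the product the double bonds are C2-C1 and C7-C8, and C9 is the saturated position. The silicon therefore passes between two neighbouring ring carbons: Si6-C2 breaks and Si6-C9 forms in the same step, and the two double bonds of the ring shift their places. C8 keeps its dimethoxymethyl group and remains an alkene carbon, with C7 as its new double-bond partner. In the reactant one ring atom, C1, separates the silyl-bearing carbon from C8; in the product one ring atom, C7, does so. The two structures have one constitution and are drawn as mirror images. All of them are neutral. How high is the barrier to this transfer of silicon?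

Each number in a solvent rests on single points at the gas-phase geometries, in electronic energy at B3LYP-D3(BJ)/def2-SVP, and is set against the gas phase; the barrier is counted from the minimum at the reactant end of the path; up to 0.5 kcal/mol counts as about the same. Computed for this silicon transfer, the path has a barrier of 13.7 kcal/mol in the gas phase. Si6 carries three hydrogens on both sides of the reaction as drawn. The conductor-like model lowers the barrier by 0.3 kcal/mol in acetonitrile and lowers it by 0.2 kcal/mol in toluene: both count as about the same as in the gas phase. C1 and C7 are the two ring atoms bonded to C8. SMD lowers the barrier by 0.2 kcal/mol in acetonitrile and leaves it unchanged to the tenth of a kcal/mol in toluene: both count as about the same as in the gas phase. For each solvent the two continuum models, the conductor-like one and SMD, give barriers within 0.5 kcal/mol of each other. The acetal carbon and its two methoxy groups stay bonded as drawn on both sides. Charges are IAO charges. The labelled atoms are the silicon Si6 and the five ring carbons C1, C2, C7, C8 and C9; at them Si6-C2 breaks, Si6-C9 forms, C2-C1 rises to a double bond, C7-C8 rises to a double bond, C9-C7 drops to a single bond and C8-C1 drops to a single bond. Signs aside, the labelled atoms bear about as much charge at the transition state as at the reactant end of the path. Take 100 steps computed alike whose labelled atoms bear about as much charge, signs aside, at the transition state: acetonitrile in the conductor-like model lowers the barrier in 48 of them, leaves it about the same in 35 and raises it in 17; this step is among the 35 with about the same barrier; in SMD acetonitrile leaves this step's barrier about the same.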